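`C[C@:5](N)([O:9]O)[C@H:3](N)[OH:7]`

The bonds C5-O7, C3-O9, C5-O9 and C3-O7 are the four at stake in `C[C@:5](N)([O:9]O)[C@H:3](N)[OH:7]>>C[C@@:5](N)([OH:7])[C@@H:3](N)[O:9]O`. Two carbon-oxygen bonds form and two carbon-oxygen bonds break: this pattern the step shares with the other members of its class, steps that start from one molecule, all from two public data sets, all recomputed alike. The sorting looks at the changing bonds and at which of them share an atom, at nothing beyond in the molecule; the members hold up to 9 non-hydrogen atoms. The reactant is a neutral open chain built on two directly joined carbons, C5 and C3, and both are drawn as stereocentres. C5 carries no hydrogen: its substituents are a methyl group, an amino group and a hydroperoxy group attached through O9, the outer oxygen of that group bearing the hydrogen. C3 carries one hydrogen, an amino group and a hydroxyl group whose oxygen is O7. O7 and O9 stand on neighbouring carbons, one on each. In the step, C5-O9 breaks and C3-O7 breaks, while C5-O7 forms and C3-O9 forms. At the saddle point the reacting atoms C3, C5, O7 and O9 form a ring of four atoms. New in the product are the hydroxyl group on C5 and the hydroperoxy group on C3, bound through O9. Written with the neighbours in the same order, the new oxygen in the place of the old one, the chirality mark at C5 and at C3 is the opposite of the one in the reactant. Counted from the minimum at the reactant end of the path: electronic energies, gas phase, geometries from B3LYP-D3(BJ)/def2-SVP throughout. At B3LYP/def2-SVP this step's barrier is 63.7 kcal/mol, at B3LYP-D3(BJ)/def2-SVP 63.5 kcal/mol: a move by -0.2 kcal/mol. Over 127 steps of the class, computed alike, that change has a median of -0.3 kcal/mol; its middle eight tenths run from -0.6 kcal/mol to 0.0 kcal/mol: this step lies inside that span. In the median the class hardly moves, by -0.3 kcal/mol: what matters is the allowance; for a next step of this class computed alike, add the class's median to its barrier at B3LYP/def2-SVP and allow 0.3 kcal/mol either way for the barrier at B3LYP-D3(BJ)/def2-SVP: in the class itself that held for eight of ten or more of the steps. Left as it stands, this step's 63.7 kcal/mol at B3LYP/def2-SVP lies 0.2 kcal/mol from its barrier at B3LYP-D3(BJ)/def2-SVP; the class's median added gives a sum of 63.4 kcal/mol, 0.1 kcal/mol away: within the allowance. This step is itself among the 127 steps counted.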